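Start with what the drawings alone can say: the 2-fluorophenyl member is `Fc1ccccc1[C@H:9]1[CH2:11][C@H:8]2[CH:3]=[CH:4][C@@H:7]1[CH:1]=[CH:10]2` and the cyanomethyl member is `N#CC[C@@H:9]1[CH2:11][C@H:8]2[CH:3]=[CH:4][C@@H:7]1[CH:1]=[CH:10]2`. In each, C9 carries the varied group and is bonded to C7 and C11, and C11 is a methylene bonded to C8. The aryl ring sits directly on C9. In the cyanomethyl member a methylene stands between C9 and the cyano group. What happens to these skeletons? The reaction as drawn is `Fc1ccccc1[C@H:9]1[CH2:11][C@H:8]2[CH:3]=[CH:4][C@@H:7]1[CH:1]=[CH:10]2>>Fc1ccccc1[CH:9]=[CH2:11].[cH:8]1[cH:3][cH:4][cH:7][cH:1][cH:10]1`, and for the other member it is `N#CC[C@@H:9]1[CH2:11][C@H:8]2[CH:3]=[CH:4][C@@H:7]1[CH:1]=[CH:10]2>>N#CC[CH:9]=[CH2:11].[cH:8]1[cH:3][cH:4][cH:7][cH:1][cH:10]1`. C7-C9 and C8-C11 break, C9-C11 rises to a double bond, and C1, C3, C4, C7, C8 and C10 leave as benzene. The one change therefore stands on an atom that loses a bond.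

What should such a group do to the barrier? From the structures the forecaster reasoned that the aryl ring would overlap with the forming double bond. It expected part of that conjugation to be felt at the transition state. The forecaster argued that the methylene spacer would keep the cyano group out of conjugation. The cyanomethyl group should then act much like a plain alkyl group. The forecaster concluded that the 2-fluorophenyl member should have the lower barrier. It thought the gap would be tempered by conjugation that was only partly developed.

Energies are given in electronic energy at ωB97M-V/def2-TZVP//B3LYP-D3(BJ)/def2-SVP in the gas phase and a barrier is counted from the reactant at its lowest located minimum, unless something else is named. The blind forecast that the 2-fluorophenyl member would have the lower barrier holds: the barrier in electronic energy above the reactant at its lowest located minimum at ωB97M-V/def2-TZVP//B3LYP-D3(BJ)/def2-SVP in the gas phase for the 2-fluorophenyl member, 31.5 kcal/mol, is lower than that for the cyanomethyl member, 35.6 kcal/mol. As for the size of the gap, the blind forecast of 2.5 kcal/mol for the gap by which the 2-fluorophenyl member would lie below the other, both barriers taken in electronic energy above the reactant at its lowest located minimum at ωB97M-V/def2-TZVP//B3LYP-D3(BJ)/def2-SVP in the gas phase, came out 1.6 kcal/mol too small, which counts as a hit. How wide is the difference itself? In the calculation, the barrier in electronic energy above the reactant at its lowest located minimum at ωB97M-V/def2-TZVP//B3LYP-D3(BJ)/def2-SVP in the gas phase of the 2-fluorophenyl member lies 4.1 kcal/mol below that of the cyanomethyl member. What does the method used for the geometries give for the same pair? The barrier in electronic energy above the reactant at its lowest located minimum at B3LYP-D3(BJ)/def2-SVP in the gas phase for the 2-fluorophenyl member, 23.2 kcal/mol, is lower than that for the cyanomethyl member, 28.6 kcal/mol.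

Two barriers say nothing yet about the bonds, so what has to be known next is the shape of each transition state. The varied group stands on C9. The bond to ask about next is C7-C9, which joins that carbon to the ring. C7-C9 at the transition state of the cyanomethyl member, 2.14 Å, is shorter than that bond at the transition state of the 2-fluorophenyl member, 2.28 Å. The other breaking bond is C8-C11, at the neighbour of C9. C8-C11 at the transition state of the cyanomethyl member, 2.06 Å, is longer than that bond at the transition state of the 2-fluorophenyl member, 1.93 Å.

A distance is one measure; how far has each bond come by its electrons? By bond order is meant the Wiberg bond order in the IAO basis, at B3LYP-D3(BJ)/def2-SVP. At the transition state of the 2-fluorophenyl member, C8-C11 is less advanced than C7-C9, and at the transition state of the cyanomethyl member, C7-C9 and C8-C11 are about equally far along. What of the two bonds as a pair? The mean share of their change in bond order that the two breaking bonds have made at the transition state of the cyanomethyl member, 49%, and that at the transition state of the 2-fluorophenyl member, 50%, are about the same. How evenly do they change? The synchronicity at the transition state of the 2-fluorophenyl member, 0.80, is smaller than that at the transition state of the cyanomethyl member, 0.96. Where on the path do the two saddle points stand? The transition state is central in both members.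

Where does the step end once the fragments are apart? The reaction energy in electronic energy between the separate, relaxed molecules of the two sides at ωB97M-V/def2-TZVP//B3LYP-D3(BJ)/def2-SVP in the gas phase for the cyanomethyl member, 0.6 kcal/mol, is higher than that for the 2-fluorophenyl member, -2.5 kcal/mol.

Does the C7-C9 distance at the transition state go along with the barrier in this pair?

In this pair the lower barrier in electronic energy above the reactant at its lowest located minimum at ωB97M-V/def2-TZVP//B3LYP-D3(BJ)/def2-SVP in the gas phase goes with the longer C7-C9 distance at the transition state.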